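Notes to self on the fragmentation of `[CH3:4][CH:8](O)[CH2:9][C:1](=[O:2])C(C)C`. Bookkeeping of the bonds comes before anything else. O2-H4 forms. C4-H4 breaks, and C8-C9 breaks as well. In the drawn structures C8-C4 rises to a double bond, C9-C1 rises to a double bond, and C1-O2 drops to a single bond. The labelled reaction, to keep the numbering straight: `CC(C)[C:1](=[O:2])[CH2:9][CH:8](O)[CH3:4]>>O[CH:8]=[CH2:4].CC(C)[C:1]([OH:2])=[CH2:9]`.

Reading the reactant: C1 is the carbonyl carbon, carrying the isopropyl group and O2. C9 is the methylene next to it. C8 is the carbinol carbon, with its hydroxyl group, and C4 is the terminal methyl carbon that holds H4. The hydrogen that moves is a methyl hydrogen; the hydroxyl hydrogen stays where it is. O2 picks up H4 from C4, the chain splits at C8-C9, and two enols come out: `[CH2:4]=[CH:8]O` from the C8 and C4 end, `[CH2:9]=[C:1]([OH:2])C(C)C` from the C1 and C9 end. At the saddle point the reacting atoms O2, H4, C4, C8, C9 and C1 form a ring of six atoms.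

The saddle point and the minima on both sides of it were optimised at B3LYP-D3(BJ)/def2-SVP in the gas phase. Every other level below is a single point on those structures.

Questions to carry along. How high is the barrier at the geometry's own level? What does each of the other levels give for it? What does the dispersion term do to it? What does the step cost between its two end minima?

Convention for these notes: energies are given in electronic energy at B3LYP-D3(BJ)/def2-SVP in the gas phase, unless something else is named, and a barrier is counted from the minimum at the reactant end of the path.

Barriers, all four side by side: with the saddle point and the minima on both sides kept as optimised at B3LYP-D3(BJ)/def2-SVP, the barrier in electronic energy above the minimum at the reactant end of the path in the gas phase comes to 52.4 kcal/mol at B3LYP-D3(BJ)/def2-SVP, 53.1 kcal/mol at B3LYP/def2-SVP, 57.0 kcal/mol at M06-2X/def2-TZVP and 58.3 kcal/mol at ωB97M-V/def2-TZVP.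

Reaction energies, in the same order of levels. At the geometry's own level the two enols come out with a 30.0 kcal/mol reaction energy in electronic energy between the minima at the two ends of the path at B3LYP-D3(BJ)/def2-SVP in the gas phase. Leaving out the dispersion term, the calculation gives a 28.5 kcal/mol reaction energy in electronic energy between the minima at the two ends of the path at B3LYP/def2-SVP//B3LYP-D3(BJ)/def2-SVP in the gas phase. The third entry is a 27.6 kcal/mol reaction energy in electronic energy between the minima at the two ends of the path at M06-2X/def2-TZVP//B3LYP-D3(BJ)/def2-SVP in the gas phase. The fourth is a 29.7 kcal/mol reaction energy in electronic energy between the minima at the two ends of the path at ωB97M-V/def2-TZVP//B3LYP-D3(BJ)/def2-SVP in the gas phase.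

Now the shifts of the barrier against the geometry's own level. For the dispersion term: at B3LYP-D3(BJ)/def2-SVP, in electronic energy, the D3(BJ) dispersion term moves the barrier, counted from the minimum at the reactant end of the path, by 0.7 kcal/mol, which counts as about the same. Next level in line: set against B3LYP-D3(BJ)/def2-SVP, M06-2X/def2-TZVP//B3LYP-D3(BJ)/def2-SVP raises the barrier, counted from the minimum at the reactant end of the path, by 4.5 kcal/mol, both in electronic energy in the gas phase. For the remaining level, set against B3LYP-D3(BJ)/def2-SVP, ωB97M-V/def2-TZVP//B3LYP-D3(BJ)/def2-SVP raises the barrier, counted from the minimum at the reactant end of the path, by 5.9 kcal/mol, both in electronic energy in the gas phase.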